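The bonds that have to be made and broken are named by the atom labels of the reaction as drawn: `COC[C@@H:5]([CH3:2])[O:7][C:4](SC)=[S:3]>>COC[CH:5]=[CH2:2].CS[C:4](=[O:7])[SH:3]`. As drawn, from left to right, this step is a Chugaev elimination.

One bond is made, H2-S3, and two are broken, H2-C2 and C5-O7. The reactant, `COC[C@@H:5]([CH3:2])[O:7][C:4](=[S:3])SC`, is a single molecule, a xanthate ester. C5 is its stereocentre as drawn and bears one hydrogen, the methyl carbon C2, a methoxymethyl group and O7. O7 joins C5 to C4, and C4 carries the thione sulfur S3 as well as a methylthio group. H2 is one of the three hydrogens on C2. Read along the chain, the atoms C2, C5, O7, C4 and S3 link the carbon that gives up H2 to the sulfur that takes it. At the saddle point the reacting atoms form a ring of six atoms: H2, C2, C5, O7, C4 and S3. The methoxymethyl group on C5 and the methylthio group on C4 carry none of the bonds that change. The step ends in two molecules. C2-C5 rises to a double bond, which gives the alkene `[CH2:2]=[CH:5]COC`, with two hydrogens on C2 and the methoxymethyl group still on C5, now no stereocentre. O7-C4 rises to a double bond and C4-S3 drops to a single bond: in `CS[C:4](=[O:7])[SH:3]`, C4 is a carbonyl carbon and S3 is a thiol sulfur bearing the former H2.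

On geometries from B3LYP-D3(BJ)/def2-SVP throughout: electronic energies in the gas phase, with barriers from the reactant at its lowest located minimum. 41.2 kcal/mol at B3LYP/def2-SVP, 39.9 kcal/mol at B3LYP-D3(BJ)/def2-SVP: this step's barrier moves by -1.3 kcal/mol between the two. For that change the class's median is -0.4 kcal/mol over 105 steps computed alike; eight of ten lie between -1.7 kcal/mol and +0.7 kcal/mol; this step lies inside that span. A small median move, -0.4 kcal/mol: what counts on a next step of this class computed alike is the allowance, 1.3 kcal/mol around the barrier at B3LYP/def2-SVP with the median added: it held in eight of ten or more of these steps. This step's own sum, 40.8 kcal/mol, misses its barrier at B3LYP-D3(BJ)/def2-SVP by 0.9 kcal/mol: within the allowance; without the median added the miss is 1.3 kcal/mol; this step is itself among the 105 steps counted.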